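`C[C:4](=[CH2:5])[CH-:7][N+:6]#[C:9]c1cccc(Cl)c1`

Bonds first: which have to be made and broken among C4, C5, C7, N6 and C9 in `C[C:4](=[CH2:5])[CH-:7][N+:6]#[C:9]c1cccc(Cl)c1>>C[C:4]1=[CH:7][N:6]=[C:9](c2cccc(Cl)c2)[CH2:5]1`? The step drawn here, read from left to right, is a 1,5-electrocyclisation of a C-vinyl nitrile ylide. What do you start from? An open chain with two formal charges. C7 carries one hydrogen and the negative charge, and it is bonded to N6, which carries the positive charge. N6 is triple-bonded to C9, and C9 bears the meta-chlorophenyl group. On the other side of C7 stands C4, which bears a methyl group and is double-bonded to the terminal methylene carbon C5. What has to happen to these atoms? One new bond, C9-C5, forms between the aryl-bearing carbon and the methylene end, and no bond breaks outright. C4-C5 drops to a single bond, C7-C4 rises to a double bond, and C9-N6 drops to a double bond. What is new in the product? A neutral five-membered ring, in which C5 is a methylene group between C4 and C9, and C9 is an imine carbon bearing the aryl group. Counted from the reactant at its lowest located minimum: electronic energies, gas phase, geometries from B3LYP-D3(BJ)/def2-SVP throughout. This step's barrier is 13.0 kcal/mol at B3LYP-D3(BJ)/def2-SVP and 10.9 kcal/mol at ωB97M-V/def2-TZVP: it moves by -2.1 kcal/mol. In its class, 73 steps computed alike, the same change comes to -2.7 kcal/mol in the median and to between -3.4 kcal/mol and -2.1 kcal/mol in eight of ten: this step lies at the upper edge of that span. A next step of this class computed alike: its barrier at B3LYP-D3(BJ)/def2-SVP plus the class's median, give or take 0.7 kcal/mol, is what to expect at ωB97M-V/def2-TZVP: it held in eight of ten or more of these steps. Taken as it is, this step's barrier at B3LYP-D3(BJ)/def2-SVP misses the one at ωB97M-V/def2-TZVP by 2.1 kcal/mol; with the median added it reads 10.3 kcal/mol and misses by 0.6 kcal/mol: within the allowance. This step does not belong to the 73 steps counted.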